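Start with the groups on and next to the reacting atoms in `C[CH:5](C)[C@@:3](C)(N)[CH:1]=O>>C[C:5](C)=[C:3](C)N.O=[CH2:1]`. You see C3 as a quaternary carbon, drawn as a stereocentre, with a methyl group and an amino group on it. C3 is also joined to C1, the carbon of a formyl group, and to C5, the methine carbon of an isopropyl group, which carries two methyl groups and the hydrogen H5. In this step a carbon-hydrogen bond forms, a carbon-carbon bond breaks, a carbon-hydrogen bond breaks and a carbon-carbon single bond becomes a double bond; the steps of its class, steps that start from one molecule, taken from two public data sets and computed anew, all share this pattern of bonds between the same elements. For the class it counts which bonds change and which of them share an atom, nothing else in the molecule; no member has more than 10 non-hydrogen atoms.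

Now put labels on those changes. Where does the hydrogen on C5 end up? On C1, across the molecule: C5-H5 breaks and C1-H5 forms. What happens to the formyl carbon? C3-C1 breaks, and one molecule becomes two. Which bond takes up the change at the remaining carbons? C3-C5 rises to a double bond. How many atoms does the reacting ring hold at the saddle point? Four: C1, H5, C5 and C3.

And what is new in the products? In `C[C:5](C)=[C:3](C)N` you have a double bond between C3 and C5, with a methyl group and the amino group on C3 and two methyl groups on C5, and the stereocentre is gone. In `[CH2:1]=O`, which is formaldehyde, C1 now bears two hydrogens, one of them the former H5.

Electronic energies in the gas phase, barriers from the minimum at the reactant end of the path; both levels on geometries from B3LYP-D3(BJ)/def2-SVP. At M06-2X/def2-TZVP this step's barrier is 67.3 kcal/mol, at ωB97M-V/def2-TZVP 67.1 kcal/mol: a move by -0.2 kcal/mol. Among the 309 steps of its class computed alike the median move is +0.2 kcal/mol; between -1.6 kcal/mol and +1.3 kcal/mol lie eight of ten: this step lies inside that span. In the median the class hardly moves, by +0.2 kcal/mol: what matters is the allowance; take the barrier at M06-2X/def2-TZVP of a next step computed alike and add the median of its class; the barrier at ωB97M-V/def2-TZVP should lie within 1.8 kcal/mol of that: in the class itself that held for eight of ten or more of the steps. Taken as it is, this step's barrier at M06-2X/def2-TZVP misses the one at ωB97M-V/def2-TZVP by 0.2 kcal/mol; the class's median added gives a sum of 67.5 kcal/mol, 0.4 kcal/mol away: within the allowance; here the barrier at M06-2X/def2-TZVP taken as it is lies nearer than the sum. The 309 steps counted include this step.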